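Which bonds change in the step `C[N+:4](C)(C)[N-:8][C:9](=[O:2])[C:1]1(C=O)CC1>>C[N:4](C)C.O=C[C:1]1([N:8]=[C:9]=[O:2])CC1`, and between which labelled atoms? The reactant has N4, bearing three methyl groups and a formal positive charge, bonded to N8, which bears a formal negative charge; N8 is bonded to the carbonyl carbon C9, whose double bond goes to O2, and C9 is bonded to C1. C1 bears a formyl group and belongs to a ring. The ring of the reactant is a cyclopropane, three carbon atoms in all.

The step drawn here, read from left to right, is a Curtius-type rearrangement of an N-acyl aminimide, the carbon group passing from the acyl carbon to nitrogen as the tertiary amine leaves.

The two products are separate molecules. One is trimethylamine, in which N4 is neutral. The other is a cyclopropane whose carbon C1 bears a formyl group and an isocyanate group, the latter made up of N8, C9 and O2. On the product side C1-N8 is the new bond. C1-C9 breaks, and N8-N4 breaks. N8 in the product has C1 and C9 as its partners and carries no formal charge. C9-N8 rises to a double bond, and C9 in the product has double bonds to N8 and to O2.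

One set of geometries, optimised at B3LYP-D3(BJ)/def2-SVP, serves both levels; a reaction energy is the difference between the separate, relaxed molecules of the two sides; the comparison is of electronic energies in the gas phase. The reaction energy of this step is -12.5 kcal/mol at M06-2X/def2-TZVP, -12.3 kcal/mol at ωB97M-V/def2-TZVP: the reaction energy shifts by +0.2 kcal/mol. In this class, with 33 steps counted, the median shift is +1.1 kcal/mol, with eight of ten between +0.7 kcal/mol and +1.3 kcal/mol; this step, one of those counted, lies under that span. For a further step of this class, the estimate of the reaction energy at ωB97M-V/def2-TZVP is the value at M06-2X/def2-TZVP plus 1.1 kcal/mol, give or take 0.4 kcal/mol, that span's farthest reach from its median; it is the shift's spread that the margin measures: how near either level comes to the true value is another matter. On this step: -12.5 kcal/mol plus 1.1 kcal/mol gives -11.4 kcal/mol, where ωB97M-V/def2-TZVP gives -12.3 kcal/mol, a gap of 0.9 kcal/mol, outside the margin; without the median shift the two values lie 0.2 kcal/mol apart: on this step the rule widens the gap.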